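`O=[C:2]1[O:5][C@@H:4]2[CH:9]=[CH:1][C@@:8]1(Cl)[C:6](C(F)F)=[CH:7]2`

Trust the drawing only for what it shows. C8 carries a chlorine atom and is bonded to the carbonyl carbon C2, to C1 and to C6. Next to it, C6 carries the difluoromethyl group and is double-bonded to C7. At the other bridgehead, C4 carries a hydrogen and is bonded to O5, to C9 and to C7. Bridges link C8 and C4: C2 with O5, C1 with C9, and C6 with C7. C1 and C9 share a double bond as drawn, and C2 also holds a carbonyl oxygen.

The reaction as drawn is `O=[C:2]1[O:5][C@@H:4]2[CH:9]=[CH:1][C@@:8]1(Cl)[C:6](C(F)F)=[CH:7]2>>O=[C:2]=[O:5].FC(F)[c:6]1[c:8](Cl)[cH:1][cH:9][cH:4][cH:7]1`. Two bonds break in that drawing, C8-C2 and C4-O5. The first joins the chlorine-bearing bridgehead to the carbonyl carbon; the second joins the hydrogen-bearing bridgehead to the ring oxygen. C2 and O5 leave with the carbonyl oxygen as carbon dioxide. C1, C9, C4, C7, C6 and C8 remain as the benzene ring of the other product, with the chlorine atom still on C8 and the difluoromethyl group still on C6. The step drawn here, read from left to right, is a retro-Diels-Alder loss of carbon dioxide from the bicyclic adduct of a 2-pyrone and an alkyne.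

Heights and distances have to come from the calculation, so each gets asked for by atom. Charges are IAO charges and bond orders are Wiberg bond orders in the IAO basis. Also, barriers are counted from the minimum at the reactant end of the path; unless something else is named they are given in electronic energy, in the gas phase, at B3LYP-D3(BJ)/def2-SVP.

Look at C8 and C4 again. How long are C8-C2 and C4-O5 near the start of the stretch, and what is the energy there? At 3% of the stretch of the path in which the bonds change the electronic energy at B3LYP-D3(BJ)/def2-SVP in the gas phase is 3.5 kcal/mol above the minimum at the reactant end of the path, with C8-C2 at 1.61 Å (bond order 0.82), C4-O5 at 1.58 Å (0.82).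

Where does the transition state lie? The transition state lies at 35% of the stretch of the path in which the bonds change.

And how far have the bond changes come at that saddle point? Judged by how far the bond changes have come at the transition state, 40% on average (under 40% early, over 60% late), the transition state is central; the per cent of the stretch says where it lies on the way, which is another measure.

How high is it? The climb comes to a barrier of 13.9 kcal/mol in electronic energy above the minimum at the reactant end of the path at B3LYP-D3(BJ)/def2-SVP in the gas phase. Beside it stands a barrier of 18.8 kcal/mol in electronic energy above the minimum at the reactant end of the path at ωB97M-V/def2-TZVP//B3LYP-D3(BJ)/def2-SVP in the gas phase.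

The path runs in one stage.

What has become of C8-C2 and C4-O5 at the middle of the stretch? At 50% of the stretch of the path in which the bonds change the electronic energy at B3LYP-D3(BJ)/def2-SVP in the gas phase is 10.0 kcal/mol above the minimum at the reactant end of the path, with C8-C2 at 1.97 Å (bond order 0.39), C4-O5 at 1.98 Å (0.28). At 50% of that stretch the path is not yet at its end: the energy there lies 67.8 kcal/mol above the minimum at the product end of the path. The path as a whole carries a -57.8 kcal/mol reaction energy in electronic energy between the minima at the two ends of the path at B3LYP-D3(BJ)/def2-SVP in the gas phase.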